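`C[C:7](O)=[O:9].C=[C:5](C)[CH2:6][OH:3]`

How large is the barrier of this step, and what margin do I keep on a further step of its class?

The ring of atoms in which the bonds change has six atoms at the saddle point, C5, C7, O9, H3, O3 and C6, and they come from this reaction: `C[C:7](O)=[O:9].C=[C:5](C)[CH2:6][OH:3]>>[O:3]=[CH2:6].C=[C:5](C)[C:7](C)(O)[OH:9]`. The bonds that change in this step: a carbon-carbon bond forms, a hydrogen-oxygen bond forms, a carbon-carbon bond breaks, a hydrogen-oxygen bond breaks, a carbon-oxygen single bond becomes a double bond and a carbon-oxygen double bond becomes a single bond; the members of its class, steps that start from two molecules, drawn from a public data set and recomputed here, share this pattern. Membership goes by the changing bonds and by which of them share an atom, not by what else the molecules bear; the largest member has 10 non-hydrogen atoms.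

Start with the left-hand molecule, `C[C:7](=[O:9])O`, which is acetic acid. Its carbonyl carbon C7 bears a methyl group and a hydroxyl group, and O9 is the doubly bonded oxygen. The partner, `C=[C:5](C)[CH2:6][OH:3]`, is methallyl alcohol. C5 is the inner carbon of its carbon-carbon double bond, whose other end is a methylene end, and C5 also bears a methyl group and the methylene carbon C6. C6 bears the hydroxyl oxygen O3, and H3 is the hydrogen on that oxygen.

Now the changes. C6-C5 breaks and C5-C7 forms. O3-H3 breaks and H3-O9 forms, and H3 passes from the alcohol oxygen to the carbonyl oxygen of the acid. C6-O3 rises to a double bond, and C7-O9 drops to a single bond. The products are formaldehyde, made of C6 and O3, and a geminal diol. In the diol, C7 now bears two hydroxyl groups, one of them O9 with the former H3, beside its methyl group and C5, and C5 bears C7 where it bore C6.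

One level throughout, B3LYP-D3(BJ)/def2-SVP, geometries and harmonic frequencies included; 298.15 K, ideal gases at 1 atm each; in this class two molecules meet at the saddle point; each barrier is taken from the separated molecules. From electronic to Gibbs free energy a barrier adds three changes: zero-point energy, thermal enthalpy, and entropy times minus the temperature. This step has an electronic barrier of 59.8 kcal/mol; in free energy it stands at 71.7 kcal/mol: a correction of +11.9 kcal/mol. Two molecules become one unit at the saddle point, so free motion turns into vibration: the entropy term alone comes to +14.4 kcal/mol. Four in five of 109 counted steps of the class show a correction from +9.4 kcal/mol to +12.7 kcal/mol, median +10.8 kcal/mol; this step's correction lies inside that range. With 10.8 kcal/mol added, the electronic barrier met the barrier in free energy within 1.9 kcal/mol in at least four of five counted steps; the same serves for a further step of the class. Applied here the rule yields 70.6 kcal/mol, the calculation 71.7 kcal/mol; that leaves 1.1 kcal/mol, which is inside the margin.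

How often such an estimate holds was counted on some computed cases of the class; for further cases it may hold less often.

B3LYP-D3(BJ)/def2-SVP puts this step's electronic barrier too low: on the same geometries ωB97M-V/def2-TZVP gives 70.7 kcal/mol.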